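Read off the structures in `COC(=O)[c:5]1c(=O)o[cH:1][cH:6][cH:8]1.C1[CH:9]=[CH:4]1>>COC(=O)[C@@:5]12C(=O)O[C@@H:1]([CH:6]=[CH:8]1)[C@H:4]1C[C@@H:9]21`, the methyl ester group sits on C5 of the pyrone `COC(=O)[c:5]1[cH:8][cH:6][cH:1]oc1=O`, and C5 stands next to the lactone carbonyl carbon, which carries no label. As drawn, from left to right, this step is a Diels-Alder reaction of a 2-pyrone with an alkene. The pyrone is a six-membered ring that runs from C5 through the carbonyl carbon, the ring oxygen, C1, C6 and C8, and back to C5. C1 is bonded to the ring oxygen and bears one hydrogen. C6 and C8 each bear one hydrogen as well, and C5 bears none. Written with localised bonds, the four-carbon diene unit of the ring runs C5, C8, C6, C1, with double bonds at C5-C8 and C6-C1. The alkene is cyclopropene `[CH:4]1=[CH:9]C1`, a three-membered ring in which C9 and C4 share the double bond. Each of these two carbons bears one hydrogen and no other group, and an unlabelled methylene closes the ring. Two bonds form, C5-C9 and C1-C4, and none breaks. C9-C4 drops to a single bond, C5-C8 and C6-C1 each drop to a single bond, and C8-C6 rises to a double bond. The product `COC(=O)[C@:5]12[CH:8]=[CH:6][C@H:1](OC1=O)[C@H:4]1C[C@H:9]12` is a bridged bicyclic lactone with C5 and C1 as its bridgeheads, linked by three two-atom bridges. C5 now bears the ester group, the carbonyl carbon, C8 and C9. C1 now bears the ring oxygen, C6, C4 and its hydrogen. The methylene remains attached to C9 and C4, and a cyclopropane ring stands on that bridge. On geometries from B3LYP-D3(BJ)/def2-SVP throughout: electronic energies in the gas phase, with barriers from the separated molecules. This step's barrier is 14.7 kcal/mol at B3LYP/def2-SVP and 4.7 kcal/mol at B3LYP-D3(BJ)/def2-SVP: it moves by -10.0 kcal/mol. Of its class 31 steps are computed alike: for them that move has a median of -12.5 kcal/mol, and eight of ten lie between -13.8 kcal/mol and -11.2 kcal/mol: this step lies over the upper end of that span. For a next step of this class computed alike: add the class's median to the barrier at B3LYP/def2-SVP and allow for 1.3 kcal/mol: so near the sum came to the barrier at B3LYP-D3(BJ)/def2-SVP in eight of ten or more of these steps. Held against this step: the sum, 2.2 kcal/mol, lies 2.5 kcal/mol from the barrier at B3LYP-D3(BJ)/def2-SVP, 4.7 kcal/mol: outside the allowance.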